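The groups come straight off the drawing: `COC(=O)[C@H]1[C@H]([N+](=O)[O-])[C@@H:5]2[N:4]=[N:2][C@@:9]1(C)[N:1]=[N:7]2>>COC(=O)[C@H]1[C@H]([N+](=O)[O-])[CH:5]=[N:4][N:2]=[C:9]1C.[N:7]#[N:1]`. C9 carries a methyl group, and the ring carbon bonded to it carries the ester group, a methyl ester. C5 carries one hydrogen, and the ring carbon bonded to it carries the nitro group. These two substituted carbons are bonded to each other, and each has one hydrogen of its own. C5 and C9 are the two ends of three links. One is that pair of substituted carbons, one is the pair N4 and N2, and one is the pair N1 and N7, with a double bond within each nitrogen pair. C5 is bonded to N4 and N7, and C9 is bonded to N2 and N1.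

The reaction takes out one nitrogen pair. C9-N1 breaks and N7-C5 breaks in the same step, and N1-N7 rises to a triple bond, so that pair leaves as a molecule of nitrogen gas. In the other nitrogen pair, C9-N2 rises to a double bond, C5-N4 rises to a double bond, and N4-N2 drops to a single bond. C9 and C5 each now bear a double bond to nitrogen in place of two single bonds. The new organic product has one six-membered ring, made of four carbons and two adjacent nitrogens.

The numbers of 30 reactions of our own computing, each, as drawn, a retro-Diels-Alder loss of dinitrogen from the bridged adduct of an azine and an alkene or allene, stand together on a card (a summary in numbers, counted over reactions of one class) of this reaction's class; all of them start from the adduct of 3-methyl-1,2,4,5-tetrazine and an (E)-1,2-disubstituted alkene. Measured from the minimum at the reactant end of the path, every barrier here is an electronic energy at ωB97M-V/def2-TZVP//B3LYP-D3(BJ)/def2-SVP in the gas phase. Eight of ten barriers of the card lie between 11.4 kcal/mol and 13.0 kcal/mol; the median is 12.0 kcal/mol. On its own members, one left out at a time, the card's estimate errs by 0.6 kcal/mol on the mean and stays within two kcal/mol for 100% of them. For this reaction the estimate, the median of the other members, is 12.1 kcal/mol. The barrier that the calculation finds for this reaction is 11.5 kcal/mol. That lies at the lower edge of the span of the card's middle eight tenths, within 0.1 kcal/mol of that end. The estimate stands 0.6 kcal/mol too high, which is about as large as the 0.6 kcal/mol that the card errs by on the mean. For the two breaking bonds the card keeps two counts: one of the shorter and one of the longer in each reaction; at the saddle point, eight of ten of the card's reactions show the shorter breaking bond (N7-C5 here) at 1.77 Å to 1.81 Å; estimate 1.79 Å, calculation 1.79 Å; eight of ten of the card's reactions show the longer breaking bond (C9-N1 here) at 1.81 Å to 1.85 Å; estimate 1.83 Å, calculation 1.82 Å.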